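`Oc1ccc([C:2]#[C:7][CH2:6][O:9][CH:8]=[CH2:3])cc1`

The ring of atoms in which the bonds change has six members at the saddle point, C2, C7, C6, O9, C8 and C3, in the reaction `Oc1ccc([C:2]#[C:7][CH2:6][O:9][CH:8]=[CH2:3])cc1>>Oc1ccc([C:2]([CH2:3][CH:8]=[O:9])=[C:7]=[CH2:6])cc1`. The step drawn here, read from left to right, is a propargyl Claisen-type [3,3]-sigmatropic rearrangement to an allene.

The reactant, `[CH2:3]=[CH:8][O:9][CH2:6][C:7]#[C:2]c1ccc(O)cc1`, is a phenol with a hydroxyl group on the benzene ring and, para to it, the alkyne carbon C2. C2 is joined by a triple bond to C7. C7 carries the methylene carbon C6, and C6 is bonded to the ether oxygen O9. The other bond of O9 goes to a vinyl group: C8 bears one hydrogen and is joined by a double bond to the terminal methylene carbon C3. In the reactant these six atoms lie in an open chain, with C2 and C3 at its two ends and no bond between them. Beyond the chain, C2 bears the aryl group, C7 and O9 carry nothing else, C6 and C3 have two hydrogens each, and C8 has one.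

The new bond C3-C2 forms between the two ends of the chain. At the middle of the chain, O9-C6 breaks and the ether link is lost. C8-O9 rises to a double bond, and C3-C8 drops to a single bond. On the alkyne side, C6-C7 rises to a double bond, and the triple bond C7-C2 becomes a double bond.

The product, `[CH2:6]=[C:7]=[C:2]([CH2:3][CH:8]=[O:9])c1ccc(O)cc1`, is an allene with C7 as its central carbon, double-bonded to C2 and to C6, which is now a terminal methylene. C2 bears the aryl group and a side arm: C3 is now a methylene that links C2 to C8, and C8 is an aldehyde carbon with O9 as its carbonyl oxygen. The hydroxyl group and the benzene ring are drawn the same on both sides.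

B3LYP-D3(BJ)/def2-SVP, gas phase, for energies, geometries and harmonic frequencies alike; in this class one molecule passes through the saddle point, and both barriers count from the reactant at its lowest located minimum. The energy that vibrations keep at absolute zero, the zero-point energy, differs between starting point and saddle point: that difference is added. The barrier goes from 29.4 kcal/mol in electronic energy to 27.4 kcal/mol with zero-point energy: by -2.0 kcal/mol. 177 reactions counted for the class: a median correction of -1.8 kcal/mol, four in five between -2.0 kcal/mol and -1.1 kcal/mol. Taking 1.8 kcal/mol off the electronic barrier of each of these reactions gave the one with zero-point energy to within 0.7 kcal/mol in at least four cases in five: the margin to keep. For this reaction the median correction gives 27.6 kcal/mol, the computed barrier 27.4 kcal/mol: a gap of 0.2 kcal/mol, inside the margin.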